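Student: How high is the barrier when these two molecules join into the bicyclic product, and what does the transition state look like?

Let us begin where a forecaster began who saw only the drawn structures. The forecaster thought of a ring closure in which the two new bonds would be made at very unequal pace. It reasoned that the terminal carbon of the four-atom unit should carry the largest orbital coefficient, so that the carbon-carbon contact would be the tighter of the two. The oxygen end was thought to be the poorer partner for bonding at that stage, and its contact was expected to stay considerably longer. On the energy, the forecaster argued that neither molecule bears a group that would polarise the pair, so that the climb should be moderately high. It thought that the four-membered ring would make its alkene somewhat more reactive than a simple one. Finally, the forecaster judged that the tighter contact would stand about midway to its final length while the four-atom unit would not yet have rearranged completely, so that the transition state should be central.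

Now the structures themselves. In the names used from here on, partner A is `[CH2:5]=[CH:9][CH:2]=[O:8]`, which bears C2, C5, O8 and C9, and partner B is `[CH:3]1=[CH:4]CC1`, which bears C3 and C4. The whole change is `[CH2:5]=[CH:9][CH:2]=[O:8].C1C[CH:3]=[CH:4]1>>C1C[C@H:3]2[O:8][CH:2]=[CH:9][CH2:5][C@@H:4]12`. Two bonds form, C5-C4 and O8-C3. C9-C2 rises to a double bond, while C5-C9, C2-O8 and C4-C3 each drop to a single bond. The reacting atoms form a ring of six atoms at the transition state, and the approach is endo. The product is `C1=CO[C@@H]2CC[C@@H]2C1`.

Geometry comes next. The optimised saddle point has a C5-C4 distance of 2.02 Å at the transition state. On this carbon-carbon contact, the forecast of 2.15 Å for C5-C4 came out 0.13 Å too long, which counts as a hit. At the oxygen end the same structure shows an O8-C3 distance of 2.26 Å. The forecast of 2.60 Å for O8-C3 came out 0.34 Å too long.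

For the energy a convention is needed: energies are given in electronic energy at ωB97M-V/def2-TZVP//B3LYP-D3(BJ)/def2-SVP in the gas phase, unless something else is named, and a barrier is counted from the separated molecules. Getting the two molecules to the saddle point takes a 20.1 kcal/mol barrier in electronic energy above the separated molecules at ωB97M-V/def2-TZVP//B3LYP-D3(BJ)/def2-SVP in the gas phase. As to that height, the blind forecast of 25.0 kcal/mol for the barrier in electronic energy above the separated molecules at ωB97M-V/def2-TZVP//B3LYP-D3(BJ)/def2-SVP in the gas phase came out 4.9 kcal/mol too high. Beyond the saddle point, the calculation finds a reaction energy of -36.0 kcal/mol in electronic energy between the separate, relaxed molecules of the two sides at ωB97M-V/def2-TZVP//B3LYP-D3(BJ)/def2-SVP in the gas phase.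

What remains is how far the bonding has come at the saddle point. A word on the quantities: charges are IAO charges and bond orders are Wiberg bond orders in the IAO basis, at B3LYP-D3(BJ)/def2-SVP. Bond by bond, C5-C4 stands at 46% of its change in bond order at the transition state, and O8-C3 stands at 26% of its change in bond order. Over the pair, the two forming bonds have made 36% of their change in bond order on average. Regarding the place of the saddle point along the way, the blind forecast that the transition state would be central does not hold: the saddle point is early.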